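The case under discussion is a single step between two molecules, and the account opens at the reactant end of its path, with each molecule intact. The step is drawn as `CC(=O)[C:3]#[N+:2][N-:9]C.C1CC[C:4](=[O:8])C1>>CC(=O)[C:3]1=[N:2][N:9](C)[C:4]2(CCCC2)[O:8]1`. The step drawn here, read from left to right, is a 1,3-dipolar cycloaddition of a nitrile imine to a carbonyl group.

Read from the left, the first molecule is an open chain. C3 carries an acetyl group and is joined to N2 by a triple bond. N2 bears a formal positive charge and is joined by a single bond to N9, which bears a formal negative charge and a methyl group. The second molecule is a ketone whose carbonyl carbon, C4, belongs to a ring of five carbons, and whose oxygen is O8.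

The drawing asks for two new bonds, C3-O8 and N9-C4. With them, the five atoms C3, N2, N9, C4 and O8 close a new ring, and C4 becomes the one atom shared by that ring and the carbocycle it started in. O8-C4 drops to a single bond. C3-N2 is drawn triple on the left and double on the right. The acetyl group stays on C3 and the methyl group stays on N9 in the structure on the right.

The setting, unless another is named: electronic energy, B3LYP-D3(BJ)/def2-SVP, the gas phase, with a barrier measured from the complex of the two partners. By bond order is meant the Wiberg bond order in the IAO basis, by charge the IAO charge. The path has a single stage. The pairs of atoms to watch along it are C3 with O8 and N9 with C4. 1% into the stretch of the path in which the bonds change, the electronic energy at B3LYP-D3(BJ)/def2-SVP in the gas phase stands at 6.9 kcal/mol above the complex of the two partners; C3-O8 is 2.42 Å long (bond order 0.05), N9-C4 is 2.58 Å long (0.06).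

How high is the barrier on this path? The calculation gives a barrier that comes to 13.2 kcal/mol in electronic energy above the complex of the two partners at B3LYP-D3(BJ)/def2-SVP in the gas phase. Beside it stands a barrier that comes to 15.3 kcal/mol in electronic energy above the complex of the two partners at ωB97M-V/def2-TZVP//B3LYP-D3(BJ)/def2-SVP in the gas phase.

Where does the transition state lie? 38% of the stretch of the path in which the bonds change lies before the transition state. How far have the changes in the bonds come at that saddle point? Judged by how far the bond changes have come at the transition state, 27% on average (under 40% early, over 60% late), the transition state is early; the per cent of the stretch says where it lies on the way, which is another measure. C3-O8 and N9-C4 are the bonds to read at this place on the path. 38% into the stretch of the path in which the bonds change, the electronic energy at B3LYP-D3(BJ)/def2-SVP in the gas phase stands at 13.2 kcal/mol above the complex of the two partners; C3-O8 is 1.97 Å long (bond order 0.30), N9-C4 is 2.28 Å long (0.23). From the point at 38% of that stretch the energy has 49.0 kcal/mol yet to fall to the minimum at the product end of the path. The path as a whole has a reaction energy of -35.8 kcal/mol in electronic energy between the minima at the two ends of the path at B3LYP-D3(BJ)/def2-SVP in the gas phase.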